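The bonds to be made and broken carry their atom labels in the reaction as drawn: `C[C:4](C(F)(F)F)=[CH2:5].FC(F)(F)[C:7](=[O:6])[O:3][OH:8]>>C[C@:4]1(C(F)(F)F)[CH2:5][O:8]1.FC(F)(F)[C:7]([OH:6])=[O:3]`. The step drawn here, read from left to right, is an epoxidation of an alkene by a peracid (the Prilezhaev reaction). The alkene `[CH2:5]=[C:4](C)C(F)(F)F` has its double bond between C4 and C5. C5 is a methylene end with two hydrogens. C4 bears no hydrogen: it carries a methyl group and a trifluoromethyl group, which puts both substituents of the alkene on this one carbon. The peracid `[O:6]=[C:7]([O:3][OH:8])C(F)(F)F` has a trifluoromethyl group on its carbonyl carbon, C7. C7 is double-bonded to O6 and single-bonded to O3, O3 is joined to O8, and O8 carries H8, the one hydrogen in the molecule. The oxygen that is handed over is O8, at the end of that chain. Three bonds form: C5-O8 and C4-O8, which tie O8 to each alkene carbon, and H8-O6, which puts the hydrogen on the carbonyl oxygen of the peracid. Two bonds break: O8-O3, the oxygen-oxygen link of the peracid, and O8-H8. C5-C4 drops to a single bond. C7-O6 also drops to a single bond, and O3-C7 rises to a double bond. What is new on the alkene side is the three-membered ring of C4, C5 and O8 in the epoxide `C[C@:4]1(C(F)(F)F)[CH2:5][O:8]1`, where C4 bears the methyl and trifluoromethyl groups and C5 its two hydrogens. The peracid has become the carboxylic acid `[O:3]=[C:7]([OH:6])C(F)(F)F`, with the former H8 on O6 and O3 as its carbonyl oxygen. On geometries from B3LYP-D3(BJ)/def2-SVP throughout: electronic energies in the gas phase, with barriers from the separated molecules. Between B3LYP-D3(BJ)/def2-SVP and ωB97M-V/def2-TZVP this step's barrier moves by +11.1 kcal/mol: from 10.7 kcal/mol to 21.8 kcal/mol. Its class, 149 steps computed alike, has a median of +12.4 kcal/mol for that change, with eight of ten from +10.9 kcal/mol to +13.4 kcal/mol: this step lies inside that span. Add the class's median to a barrier at B3LYP-D3(BJ)/def2-SVP: in eight of ten or more of these steps the sum lay within 1.5 kcal/mol of the barrier at ωB97M-V/def2-TZVP; on a next step of the class allow for as much. For this step the sum is 23.1 kcal/mol and the barrier at ωB97M-V/def2-TZVP 21.8 kcal/mol: 1.3 kcal/mol apart, within the allowance.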